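The acetyl member: `CC(=O)[C:2](C)=[N+:4]=[N-:8].N#C[C:3]#[CH:9]>>CC(=O)[C@@:2]1(C)[N:4]=[N:8][CH:9]=[C:3]1C#N`

The phenyl member: `C[C:2](c1ccccc1)=[N+:4]=[N-:8].N#C[C:3]#[CH:9]>>C[C@:2]1(c2ccccc2)[N:4]=[N:8][CH:9]=[C:3]1C#N`

The two reactions shown share their class: either one, taken from left to right as drawn, is a 1,3-dipolar cycloaddition of a diazo compound to an alkyne.

One group separates the two structures: the acetyl member carries an acetyl group where the phenyl member carries a phenyl group. On the left-hand side of each reaction stand two separate molecules, the diazo compound and the alkyne. In the diazo compound, C2 is doubly bonded to N4, and N4 is doubly bonded to N8; N4 bears a positive formal charge and N8 a negative one. In the alkyne, a triple bond joins C3, which bears the cyano group, to C9, which bears a hydrogen. On the right-hand side of each reaction stands one molecule with a ring of five atoms: C2, N4, N8, C9 and C3. Two bonds form in both members: C2-C3 and N8-C9. C2-N4 drops to a single bond. C3-C9 is a double bond on the right-hand side. The formal charges on N4 and N8 are gone. The changed group sits directly on C2, an atom whose bonds change: on the left-hand side this is the diazo carbon, on the right-hand side the ring carbon bonded to N4 and C3.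

For both members the reaction energy is taken between the separate, relaxed molecules of the two sides, right-hand side less left-hand side; which member has the lower, that is the more negative, reaction energy is said only for differences above 1.0 kcal/mol; the structures of reactants and products were optimised once, in the gas phase, and both media use them; the four reaction energies are electronic energies, computed at B3LYP-D3(BJ)/def2-SVP.

In the gas phase, -45.4 kcal/mol is computed as the reaction energy of the acetyl member, -49.7 kcal/mol as that of the phenyl member; the two differ by 4.3 kcal/mol, with the phenyl member the lower.

For the reaction energy in a conductor-like polarizable continuum model of toluene the calculation returns -45.4 kcal/mol for the acetyl member and -49.7 kcal/mol for the phenyl member: a difference of 4.3 kcal/mol, and the phenyl member lies lower.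

The difference, the phenyl member's reaction energy less the acetyl member's, is what a formal exchange would cost or give: the phenyl member's reaction forwards together with the acetyl member's backwards.

Between the gas phase and the conductor-like model of toluene the shifts in reaction energy are 0.0 kcal/mol for the acetyl member, 0.0 kcal/mol for the phenyl member; the difference is -4.3 kcal/mol both times: unchanged to the tenth.

From 315 reactions of this class 329 pairs were formed and counted: this change of medium shifts a reaction energy by 0.5 kcal/mol and the difference within a pair by 0.3 kcal/mol, median sizes; in eight pairs out of ten the difference changes by at most 0.8 kcal/mol; for the 261 pairs that can be ranked in the gas phase, the ranking in the conductor-like model of toluene is the same in 241, reversed in none and too close to call in 20; that count includes this pair.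

If the pair is a new one of this class, carry the difference in the gas phase over unchanged; eight times out of ten the difference in the conductor-like model of toluene lies within 0.8 kcal/mol of that; in 241 of the 261 ranked pairs the lower member stays the same; the 0.3 kcal/mol of a difference compares with 0.5 kcal/mol for a reaction energy on its own: larger, though not double; the counts compare one setting with the other and give no verdict on the continuum model.

In this pair the difference is the same to the tenth at both settings, within the rule's 0.8 kcal/mol; the ranking is the same both times: the phenyl member lies lower in the gas phase and in the conductor-like model of toluene.

How often such an estimate holds was counted on some computed cases of the class; for further cases it may hold less often.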